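Question: for the step `Cc1[cH:2]/[c:5]1=[N:4]\[C:6](C)=O>>C/C(=[CH:2]/[C:6](C)=O)[C:5]#[N:4]`, what did a forecast made from the structures alone say about the barrier, the transition state and its changing bonds, and what does the calculation give?

The forecaster had the drawn reactant `C[C:6](=O)/[N:4]=[c:5]1\[cH:2]c1C`, the drawn product `C[C:6](=O)/[CH:2]=C(/C)[C:5]#[N:4]`, the list of changing bonds and the method. It had no number of the calculation. The drawings show this. In the reactant C2 and C5 are neighbours in a ring of three carbon atoms, C5 carries the exocyclic double bond to N4, and N4 bears the acetyl carbon C6. In the product the ring is open, C5 and N4 make up a cyano group, and C6 is bonded to C2. Between the two drawings C6-C2 forms, C6-N4 breaks and C2-C5 breaks. The reacting atoms C2, C5, N4 and C6 make a ring of four atoms at the saddle point.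

The forecaster expected a single transition state with all three changes under way. It reasoned that opening the small ring, making the cyano group and gaining a conjugated enone should place the product below the reactant. The forecaster argued that a migration of the acetyl group within four centres would be awkward. It thought that the bond from nitrogen to the acetyl carbon would have to weaken before the new carbon-carbon bond could compensate. The forecaster judged that ring opening and the methyl group on the ring should moderate the barrier. On the position it reasoned that the energy release should pull the transition state toward the reactant side, while the number of bonds involved and the distance between the acetyl carbon and its new partner should pull it the other way, and the guess was central. The ring bond was expected to be stretched beyond a single bond but not gone. The new contact was expected to be long.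

Now the calculation, geometry before energy. The saddle point shows lengths of 2.54 Å for C6-C2 and 1.78 Å for C6-N4 and 2.06 Å for C2-C5 at the transition state. For what comes next, charges are IAO charges and bond orders are Wiberg bond orders in the IAO basis, at B3LYP-D3(BJ)/def2-SVP on the data set's geometries. On how far each bond has changed: C6-C2 has made 21% of its change in bond order at the transition state, C6-N4 has made 58% of its change in bond order, and C2-C5 has made 79% of its change in bond order. As a mean, on average the three forming and breaking bonds stand at 53% of their change in bond order. The calculation also gives a synchronicity of 0.70 at the transition state.

For the energies, unless something else is named, an energy here is an electronic energy at B3LYP-D3/TZVP in the gas phase, and a barrier is counted from the reactant as the data set optimised it on its own. Bond orders and charges are ours, at B3LYP-D3(BJ)/def2-SVP on the geometries of the RGD1 data set; the energies are that set's own, at B3LYP-D3/TZVP; the set assigned the saddle point to this reaction with a trained classifier, and it reports no path followed from it at a DFT level. The calculation gives a 55.1 kcal/mol barrier in electronic energy at B3LYP-D3/TZVP in the gas phase (above the reactant as the data set optimised it on its own). It gives a reaction energy in electronic energy at B3LYP-D3/TZVP in the gas phase (between the molecules of the two sides, each as the data set optimised it on its own) that comes to -35.8 kcal/mol. The way back has a reverse barrier of 90.9 kcal/mol in electronic energy at B3LYP-D3/TZVP in the gas phase (above the product as the data set optimised it on its own).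

The verdicts, item by item. On the position of the transition state: the blind forecast that the transition state would be central holds: the transition state is central. On the ring bond: the blind forecast of 1.90 Å for C2-C5 at the transition state is 0.16 Å shorter than the calculated value. On the new bond: the forecast of 2.15 Å for C6-C2 is 0.39 Å shorter than the calculated value. On the barrier: the blind forecast of 30.0 kcal/mol for the barrier in electronic energy at B3LYP-D3/TZVP in the gas phase (above the reactant as the data set optimised it on its own) lies 25.1 kcal/mol under the calculated value.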